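`N#C[C:1]1=[CH:7][CH:4]=[CH:5]C1.C[C:9](c1ncco1)=[S:8]`

A cyano group sits on C1 of the diene, and a methyl group and an oxazole ring sit on C9 of the partner, right next to S8: `N#C[C:1]1=[CH:7][CH:4]=[CH:5]C1.C[C:9](c1ncco1)=[S:8]>>C[C@:9]1(c2ncco2)[C@@H:5]2C[C@@:1](C#N)([CH:7]=[CH:4]2)[S:8]1`. As drawn, from left to right, this step is a hetero-Diels-Alder reaction of a diene with a thiocarbonyl compound.

The diene is a cyclopentadiene, a ring of five carbons. C7-C1 and C5-C4 are its double bonds, with the single bond C4-C7 between them, and the fifth ring carbon is an unlabelled methylene group bonded to both C1 and C5. The two ends of the diene are C1, which carries no hydrogen, and C5, which carries one. The partner is a thioketone: C9 is double-bonded to the sulfur S8, and the oxazole ring is joined to C9 through the ring carbon that stands between its nitrogen and its oxygen.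

Two bonds form. C5-C9 is a new bond from the diene end with the hydrogen to the thiocarbonyl carbon, and C1-S8 is a new bond from the end with the cyano group to the sulfur. C9-S8 drops to a single bond. C7-C1 and C5-C4 each drop to a single bond, and C4-C7 rises to a double bond. What is new in the product is a ring through C1, S8, C9, C5, C4 and C7, with the methylene group as a bridge across it between C1 and C5. C1 now bears the sulfur beside its cyano group, C5 bears C9, and C9 bears four single-bonded neighbours: the methyl group, the oxazole ring, S8 and C5. C1, C5 and C9 are stereocentres as drawn.

Harmonic frequencies, geometries and energies all come from B3LYP-D3(BJ)/def2-SVP; ideal gases, 1 atm each, 298.15 K; both barriers are heights above the separated molecules; throughout this class two molecules meet at the saddle point. Zero-point energy, thermal enthalpy and entropy all change on the way up; the first two changes, and minus the temperature times the third, make the electronic barrier a free energy of activation. A correction of +15.2 kcal/mol leads from this step's barrier of 6.3 kcal/mol in electronic energy to 21.5 kcal/mol in free energy. Two molecules become one unit at the saddle point, so free motion turns into vibration: the entropy term alone comes to +14.4 kcal/mol. The corrections of 148 counted steps of the class have a median of +14.7 kcal/mol; four fifths lie from +13.8 kcal/mol to +15.8 kcal/mol; the step told here lies inside that range. With only the electronic barrier of a further step in hand: add 14.7 kcal/mol, keep 1.1 kcal/mol as margin; at least four of five counted steps lay inside. 6.3 kcal/mol plus 14.7 kcal/mol makes 21.0 kcal/mol; computed: 21.5 kcal/mol; the gap, 0.5 kcal/mol, lies inside the margin.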